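Start with the alkene as drawn, `C1CC[C:5](C2OCCO2)=[CH:8]C1`. It is a six-membered carbon ring with one double bond, between C5 and C8. C5 carries a dioxolane ring, joined through the carbon that sits between that ring's two oxygens, and it also carries a ring methylene. C8 carries one hydrogen and the other ring methylene. The other molecule, `[N-:9]=[N+:1]=[O:3]`, is a chain of three atoms: N9 at one end with a formal minus charge, N1 in the middle with a formal plus charge, and O3 at the other end.

The chain can lie across the double bond in two ways, and each way forms two bonds. Path 2 is `[N-:9]=[N+:1]=[O:3].C1CC[C:5](C2OCCO2)=[CH:8]C1>>C1CC[C@:5]2(C3OCCO3)[O:3][N:1]=[N:9][C@@H:8]2C1`. Here O3-C5 and N9-C8 form. Path 1 is `[N-:9]=[N+:1]=[O:3].C1CC[C:5](C2OCCO2)=[CH:8]C1>>C1CC[C@:5]2(C3OCCO3)[N:9]=[N:1][O:3][C@@H:8]2C1`. Here O3-C8 and N9-C5 form. On either path C5-C8 drops to a single bond, and O3-N1 drops to a single bond too. So the two paths make the same kinds of bond, and the only question is which end of the chain goes to which alkene carbon.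

The forecaster reasoned that N9 would be the leading end because it expected the larger orbital amplitude there. It reasoned that N9 should go to C8 because the occupied alkene orbital would have its larger lobe on that carbon. The forecaster argued that O3 should then go to C5 because that substituted carbon would best carry developing positive character. The forecaster judged that path 1 would be less favorable because it would put N9 on C5 and O3 on C8. The forecaster expected that path 2 would have the lower barrier.

Here the level is ωB97M-V/def2-TZVP//B3LYP-D3(BJ)/def2-SVP in the gas phase, energies are told in electronic energy and a barrier is measured from the separated molecules, save where something else is named. The blind forecast that path 2 would have the lower barrier does not hold: the barrier in electronic energy above the separated molecules at ωB97M-V/def2-TZVP//B3LYP-D3(BJ)/def2-SVP in the gas phase on path 2, 29.1 kcal/mol, and that on path 1, 29.1 kcal/mol, are about the same.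

Now the two transition states, where the reacting atoms form a ring of five atoms on each path. The optimised saddle points have 2.09 Å for O3-C5 and 2.00 Å for N9-C8 at the transition state of path 2 and 2.08 Å for O3-C8 and 2.04 Å for N9-C5 at the transition state of path 1.

On the gap between the two paths, the barrier in electronic energy above the separated molecules at ωB97M-V/def2-TZVP//B3LYP-D3(BJ)/def2-SVP in the gas phase of path 1 and that of path 2 lie 0.0 kcal/mol apart, which counts as about the same. Path 2 and path 1 lie too close to name a winner.

What do the two saddle points show side by side? How far have the forming bonds come? The bond orders are of Wiberg's kind, in the IAO basis, at B3LYP-D3(BJ)/def2-SVP. The mean share of their change in bond order that the two forming bonds have made at the transition state of path 2, 41%, and that at the transition state of path 1, 40%, are about the same. The transition state is central in both paths.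

How do the two forming bonds stand against each other within each path? The synchronicity at the transition state of path 1, 0.91, is larger than that at the transition state of path 2, 0.84.

Next, the far end of each path, the two fused rings `C1CC[C@]2(C3OCCO3)ON=N[C@@H]2C1` and `C1CC[C@]2(C3OCCO3)N=NO[C@@H]2C1`. The reaction energy in electronic energy between the separate, relaxed molecules of the two sides at ωB97M-V/def2-TZVP//B3LYP-D3(BJ)/def2-SVP in the gas phase on path 2, -14.1 kcal/mol, and that on path 1, -13.6 kcal/mol, are about the same.

One further pair of barrier values belongs in these notes: the barrier in electronic energy above the separated molecules at B3LYP-D3(BJ)/def2-SVP in the gas phase on path 2, 23.6 kcal/mol, and that on path 1, 24.1 kcal/mol, are about the same.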